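Which bonds have to be made and broken in `CC[C:7](=[O:2])/[C:9](F)=[C:8](/C)[O:5][Si:1](C)(C)C>>CC/[C:7]([O:2][Si:1](C)(C)C)=[C:9](\F)[C:8](C)=[O:5]`, and what barrier belongs to that step?

The bond to make is O2-Si1 and the bond to break is O5-Si1, and both of them belong to the one silicon atom, Si1. As drawn, from left to right, this step is a 1,5-shift of a silyl group between the two oxygens of a silyl enol ether of a 1,3-dicarbonyl compound.

Let us read the reactant from the left. An ethyl group stands on C7, and C7 carries the oxygen O2 through a double bond, so this end of the molecule is a ketone. C7 is joined to C9 by a single bond. C9 bears a fluorine atom and is joined to C8 by a double bond. C8 bears a methyl group and the oxygen O5, and O5 carries Si1, which bears three methyl groups. The three carbons C7, C9 and C8 therefore stand between the two oxygens, with the fluorine on the middle one.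

Four bonds along that chain change their order in the same step. C7-C9 rises to a double bond, and C8-O5 rises to a double bond. O2-C7 drops to a single bond, and C9-C8 drops to a single bond. The bonds to the ethyl group, to the fluorine and to the methyl groups are the same on both sides as drawn.

The product is again a silyl enol ether, with the ketone at the other end: O5 is now the carbonyl oxygen on C8, O2 carries Si1, and the carbon-carbon double bond joins C7 to C9.

Electronic energies in the gas phase, barriers from the reactant at its lowest located minimum; both levels on geometries from B3LYP-D3(BJ)/def2-SVP. The barrier of this step: 14.8 kcal/mol at M06-2X/def2-TZVP; 13.0 kcal/mol at ωB97M-V/def2-TZVP; the move, -1.8 kcal/mol. Of its class 96 steps are computed alike: for them that move has a median of -1.3 kcal/mol, and eight of ten lie between -1.8 kcal/mol and -0.6 kcal/mol: this step lies at the lower edge of that span. What to allow for on a next step of this class computed alike: 0.7 kcal/mol around the barrier at M06-2X/def2-TZVP with the class's median added, as in eight of ten or more of these steps. On this step itself 14.8 kcal/mol with the median added gives 13.5 kcal/mol, 0.5 kcal/mol from the 13.0 kcal/mol at ωB97M-V/def2-TZVP: within that allowance; without the median added the miss is 1.8 kcal/mol; this step is one of the 96 steps counted.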